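The forecaster could see the structures, the bonds that change, the level and the medium. It saw no barrier, no length and no bond order. I begin where it began. The step as drawn is `C/[CH:9]=[CH:7]/[CH2:5][O:1]/[CH:2]=[CH:6]/c1ccc(Br)cc1>>C[C@@H:9]([CH:7]=[CH2:5])[C@@H:6](c1ccc(Br)cc1)[CH:2]=[O:1]`. As drawn, from left to right, this step is a Claisen-type [3,3]-sigmatropic rearrangement of an allyl vinyl or allyl aryl ether, sulfide or amine.

I read the structures and commit to the labels. O1 links C2 of the vinyl part to C5 of the crotyl part. C6 carries the bromophenyl group. C9 carries the methyl group. C6-C9 forms. O1-C5 breaks. C2-O1 rises to a double bond. C5-C7 rises to a double bond too. C6-C2 and C7-C9 each drop to a single bond. I fix one convention now: by bond order is meant the Wiberg bond order in the IAO basis, by charge the IAO charge, at B3LYP-D3(BJ)/def2-SVP.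

Next comes the forecaster's reasoning, and I take it in turn. The forecaster reasoned that the bromophenyl group on C6 would matter most for the barrier. The forecaster argued that an aryl group conjugated at C6 would delocalize charge and radical character on the vinyl ether fragment. That should lower the barrier relative to an unsubstituted ether. The methyl group on C9 should help slightly at the allyl terminus. The bromine should change little. The forecaster thought that ethers of this kind would need heating. The forecaster inferred a definite barrier from these points.

For the geometry, the forecaster pictured a dissociative saddle point. The breaking O1-C5 was expected to be stretched, and the forming C6-C9 was expected to be longer. The aryl group should favor that arrangement. The forecaster judged both bonds to be roughly equally advanced, and it concluded that the transition state would be central.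

Now I turn to the calculation, and I start with the height of the climb. I need its convention here: energies are given in electronic energy at ωB97M-V/def2-TZVP//B3LYP-D3(BJ)/def2-SVP in the gas phase and a barrier is counted from the reactant at its lowest located minimum, unless something else is named. Keeping the structures of the saddle point and of the minima on both sides as B3LYP-D3(BJ)/def2-SVP gave them, the barrier in electronic energy above the reactant at its lowest located minimum in the gas phase is 24.6 kcal/mol at B3LYP-D3(BJ)/def2-SVP, 28.2 kcal/mol at PBE0-D3(BJ)/def2-SVP, 26.5 kcal/mol at PBE0-D3(BJ)/def2-TZVP, 30.3 kcal/mol at ωB97X-D/def2-TZVP and 30.2 kcal/mol at ωB97M-V/def2-TZVP. The blind forecast of 27.0 kcal/mol for the barrier in electronic energy above the reactant at its lowest located minimum at ωB97M-V/def2-TZVP//B3LYP-D3(BJ)/def2-SVP in the gas phase proved 3.2 kcal/mol too low. Across the whole step I get a reaction energy of -13.8 kcal/mol at ωB97M-V/def2-TZVP//B3LYP-D3(BJ)/def2-SVP in the gas phase, in electronic energy, between the reactant and the product, each at its lowest located minimum.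

Now the geometry of the saddle point. In the calculation the reacting atoms form a ring of six atoms there, a chair. I take the forming bond next. Two lengths frame it: C6-C9 measuring 1.55 Å at the product end of the path and C6-C9 measuring 2.44 Å at the transition state. The forecast of 2.30 Å for C6-C9 proved 0.14 Å too short, which counts as a hit.

The breaking bond is my next stop. Its two lengths are O1-C5 measuring 1.43 Å at the reactant end of the path and O1-C5 measuring 2.03 Å at the transition state. The forecast of 1.95 Å for O1-C5 proved 0.08 Å too short, which counts as a hit.

Lengths alone leave one question open. How far has each bond come at the saddle point? The forming and breaking bonds carry a C6-C9 bond order of 0.26 and an O1-C5 bond order of 0.34. The two bonds on their way to double bonds carry a C2-O1 bond order of 1.47 and a C5-C7 bond order of 1.45. The two on their way to single bonds carry a C6-C2 bond order of 1.41 and a C7-C9 bond order of 1.49.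

I convert the two drawn changes to progress. C6-C9 stands at 27% of its change in bond order, and O1-C5 stands at 63% of its change in bond order. At the transition state, O1-C5 is further along than C6-C9. The two bonds are thus less evenly advanced than the forecaster had judged. Now the sequence along the path. Along the path O1-C5 changes before C6-C9. And the number of stages? The path runs in one stage. One last figure places the saddle point between its two ends. On average the two forming and breaking bonds stand at 45% of their change in bond order at the transition state. The blind forecast that the transition state would be central holds: the saddle point is central.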